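`[CH:6]#[N+:1][S-:9].c1csc([CH:2]=[O:3])c1`

C6-O3 and S9-C2 are the two bonds to make in `[CH:6]#[N+:1][S-:9].c1csc([CH:2]=[O:3])c1>>c1csc([C@H:2]2[S:9][N:1]=[CH:6][O:3]2)c1`. As drawn, from left to right, this step is a 1,3-dipolar cycloaddition of a nitrile sulfide to a carbonyl group.

The left-hand molecule is `[CH:6]#[N+:1][S-:9]`, a chain of three heavy atoms: C6, N1 and S9. C6 bears one hydrogen and is joined to N1 by a triple bond. N1 carries a formal plus charge and has S9 as its other neighbour. S9 carries the formal minus charge and is bound to N1 alone. The molecule is neutral overall, with C6 and S9 as its two ends.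

The partner, `[O:3]=[CH:2]c1cccs1`, is the aldehyde of thiophene. Its carbonyl carbon C2 bears one hydrogen and the thiophene ring, attached at the ring carbon next to the ring sulfur. O3 is bound to C2 alone, by a double bond. The thiophene ring holds no labelled atom, and it is drawn the same on both sides of the arrow.

The labels pair the ends with the carbonyl group: C6, the carbon end of the nitrile sulfide, takes O3, and S9, the sulfur end, takes C2. No bond is lost outright. O3-C2 drops to a single bond, and C6-N1, drawn triple on the left, is drawn double on the right. N1 and S9 stay joined.

New in the product, `[CH:6]1=[N:1][S:9][C@H:2](c2cccs2)[O:3]1`, is a five-membered ring of C2, S9, N1, C6 and O3. C2 now bears four different neighbours and is drawn with a defined configuration, and the formal charges are gone from N1 and S9.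

Both barriers are electronic energies in the gas phase, counted from the separated molecules, on geometries from B3LYP-D3(BJ)/def2-SVP. 4.2 kcal/mol at B3LYP-D3(BJ)/def2-SVP, 6.6 kcal/mol at B3LYP-D3(BJ)/def2-TZVP: this step's barrier moves by +2.4 kcal/mol between the two. Eight of ten of the 42 steps of its class computed alike show a move between +2.3 kcal/mol and +4.1 kcal/mol, with a median of +3.3 kcal/mol: this step lies inside that span. A next step of this class computed alike: its barrier at B3LYP-D3(BJ)/def2-SVP plus the class's median, give or take 1.0 kcal/mol, is what to expect at B3LYP-D3(BJ)/def2-TZVP: it held in eight of ten or more of these steps. On this step itself 4.2 kcal/mol with the median added gives 7.5 kcal/mol, 0.9 kcal/mol from the 6.6 kcal/mol at B3LYP-D3(BJ)/def2-TZVP: within that allowance; with nothing added the two barriers lie 2.4 kcal/mol apart; this step is itself among the 42 steps counted.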